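How high is the barrier in the step drawn here? The step runs as follows: `[Pd+:5]([c:1]1c2c(c(C(=O)NCc3ccc(COC)cc3)s1)CCC(C2)(C)C)(<-[OH:2][B-:6]1(OCCO1)[c:3]1ccc(cc1)F)<-[P:4](C)(C(C)(C)C)C(C)(C)C>>[Pd:5]([c:3]1ccc(F)cc1)([c:1]1sc(C(NCc2ccc(COC)cc2)=O)c2c1CC(C)(CC2)C)(<-[OH:2][B:6]1OCCO1)<-[P:4](C(C)(C)C)(C(C)(C)C)C` The step is an aryl transfer from boron to palladium (a transmetalation). Every figure below belongs to a single computed path. The origin of both geometries and energies is OrbMol v2, which is a neural network potential. Pd5, drawn with a positive charge, carries C1 of a thiophene ring. That ring is fused to a saturated carbon ring with two methyl groups on one carbon, and its other carbon next to sulfur bears an amide whose nitrogen holds a benzyl group with a para methoxymethyl substituent. P4 belongs to di-tert-butylmethylphosphine. The hydroxy oxygen O2 gives both electrons to Pd5 and is bonded to B6, drawn with a negative charge. B6 also holds the oxygens of an ethanediol ring and C3 of a para-fluorophenyl group, and this fluorinated ring is the group that moves. Pd5-C3 forms and C3-B6 breaks. In the end form O2 still gives its electrons to Pd5, while B6 keeps only its three oxygens and no charge.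

Is the aryl carbon already in contact with the metal before the transfer begins? C3 already touches Pd5 at the start, though the drawing shows no bond between the two. Which groups stand opposite each other around the metal as the aryl group crosses? Around Pd5, C3 faces P4 and O2 faces C1 at the saddle. At the saddle point the angle P4-Pd5-C3 is 178°, in the form it reaches 174°. How far along is the transfer at the saddle point? At the transition state Pd5-C3 stands at 2.13 Å; it is 2.32 Å in the form it leaves and 2.04 Å in the form it reaches. C3-B6 passes from 1.64 Å in the form it leaves to 2.03 Å at the saddle point. B6-O2 passes from 1.54 Å through 1.46 Å at the transition state to 1.39 Å. Pd5-O2 is 2.13 Å in the form it leaves and 2.15 Å at the transition state. The angle C1-Pd5-C3 is 102° in the form it leaves, 89° in the transition structure and 84° in the form it reaches. The potential stands in for ωB97M-V in def2-TZVPD. The energies of the three points come next. Barriers count from the starting form, in gas-phase electronic energy. The forward direction requires a climb of 11.0 kcal/mol to the saddle point. The path started from a single starting conformer. The end lies 2.6 kcal/mol below the start, leaving a return barrier of 13.6 kcal/mol. This is a single step of the cycle, from a complex taken as formed.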